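`Br[C:7]([CH:3]=[CH2:9])=[CH2:6].N#C[C:8]#[C:5]C#N>>N#C[C:8]1=[C:5](C#N)[CH2:6][C:7](Br)=[CH:3][CH2:9]1`

`C1CC1[C:7]([CH:3]=[CH2:9])=[CH2:6].N#C[C:8]#[C:5]C#N>>N#C[C:8]1=[C:5](C#N)[CH2:6][C:7](C2CC2)=[CH:3][CH2:9]1`

Read from left to right, both reactions drawn here are of one class: each is a Diels-Alder reaction with an alkyne as the dienophile.

Same in both the bromo member and the cyclopropyl member: the alkyne partner, whose triple bond C8-C5 carries a cyano group on each carbon, and the diene chain, with a double bond between C9 and C3, a single bond between C3 and C7, and a double bond between C7 and C6. C9 and C6 are the methylene ends. Two bonds form in each reaction, C9-C8 and C6-C5, and no bond breaks as drawn. C9-C3 drops to a single bond, C7-C6 drops to a single bond, C3-C7 rises to a double bond, and C8-C5 is drawn double in the product.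

The one group that changes sits on C7: a bromine atom in the bromo member, a cyclopropyl ring joined through one of its three carbons in the cyclopropyl member. C7 is an inner carbon of the diene, so it takes neither new bond; it stands next to C6, which forms C6-C5, and two bonds away from C9. Each product is a six-membered ring of C8, C5, C6, C7, C3 and C9, with double bonds C8-C5 and C3-C7 separated by the methylene carbons C6 and C9. The cyano groups stay on C8 and C5, the varied group on C7.

No structure is optimised anew for the other kind of energy: geometries and harmonic frequencies are those of B3LYP-D3(BJ)/def2-SVP; the level B3LYP-D3(BJ)/def2-SVP and the gas phase apply to every barrier here; both members' barriers are counted from the separated molecules; two barriers that lie 1.0 kcal/mol or less apart count as too close to call; for the free energies every molecule counts as an ideal gas at 1 atm and 298.15 K; at the saddle point the two molecules move as one: of two molecules' translation and rotation only one molecule's is left, and the free energy counts that loss where the electronic energy does not.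

In electronic energy the barrier is 12.3 kcal/mol for the bromo member and 8.8 kcal/mol for the cyclopropyl member: the cyclopropyl member has the lower barrier, by 3.5 kcal/mol.

The bromo member's barrier stands at 24.0 kcal/mol and the cyclopropyl member's at 20.5 kcal/mol in free energy; between the two lies a gap of 3.5 kcal/mol, the cyclopropyl member being the lower.

With the change of the kind of energy the bromo member's barrier moves by +11.7 kcal/mol and the cyclopropyl member's by +11.7 kcal/mol: taken as the cyclopropyl member's barrier less the bromo member's, the gap is -3.5 kcal/mol before the change and after, the same to the tenth.

For the 67 pairs counted in this class, which 89 reactions make up, a single barrier moves by a median of 12.2 kcal/mol, the gap of a pair by a median of 0.3 kcal/mol, signs left aside; eight of ten gaps stay within 0.7 kcal/mol; counted over the 44 pairs whose gap is called in electronic energy: the same order in free energy in 41, the other order in none, too close to call in 3; this pair is among those counted.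

Should a further pair of this class come up, the gap in electronic energy carries over to free energy as it is, within 0.7 kcal/mol in eight cases of ten; a barrier by itself moves by 12.2 kcal/mol in the median, at least twice as far as a gap (0.3 kcal/mol); these numbers are on the change of the kind of energy alone, not on how true the harmonic treatment is.

Worked on this pair: a move of 0.0 kcal/mol, within the allowance of 0.7 kcal/mol; the order of the two holds, with the cyclopropyl member the lower in electronic energy as in free energy.

How often such an estimate holds was counted on some computed cases of the class; for further cases it may hold less often.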